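`O=[c:4]1[o:5][n:6][c:3](-[c:9]2cccc(Cl)c2)[o:7]1`

Note to self, start with what sits where: C3 carries an aryl group through C9, a phenyl ring with a chlorine meta to C9, and C4 carries a carbonyl oxygen outside the ring. The two ring positions next to C9 carry hydrogen, and none of C3, C4 or N6 bears one. The step as drawn: `O=[c:4]1[o:5][n:6][c:3](-[c:9]2cccc(Cl)c2)[o:7]1>>O=[C:4]=[O:5].Clc1ccc[c:9]([N:6]=[C:3]=[O:7])c1`. As drawn, from left to right, this step is a loss of carbon dioxide from a dioxazolone to an isocyanate (the Lossen type). On the left stands one molecule, a five-membered heterocycle with three heteroatoms in the ring and one aryl substituent. Its ring runs C4, O5, N6, C3, O7 and closes back on C4. On the right stand two molecules. One is carbon dioxide, built from C4, O5 and the unlabelled carbonyl oxygen. The other is the aryl isocyanate, a chain of C9, N6, C3 and O7, where C9 belongs to the chlorine-bearing ring. One bond is new, C9-N6, which joins the aryl carbon to the nitrogen. Three are gone: C9-C3, N6-O5 and C4-O7. C9 passes from C3 to N6. C3-O7 rises to a double bond in the isocyanate, and O5-C4 rises to a double bond in carbon dioxide. Electronic energies in the gas phase are used throughout; each reaction energy is taken between the separate, relaxed molecules of the two sides; one set of geometries, optimised at B3LYP-D3(BJ)/def2-SVP, serves both levels. For this step the calculation gives a reaction energy of -41.6 kcal/mol at B3LYP-D3(BJ)/def2-SVP and of -38.6 kcal/mol at ωB97M-V/def2-TZVP: a shift of +3.0 kcal/mol. Among the 256 steps counted for this class, the shift has its median at +3.1 kcal/mol; +2.8 kcal/mol to +3.5 kcal/mol holds eight of ten; among those counted, this step lies inside that span. As to a further step of the class, its reaction energy at B3LYP-D3(BJ)/def2-SVP plus 3.1 kcal/mol stands for the one at ωB97M-V/def2-TZVP, allowing 0.4 kcal/mol, as far as that span reaches from the median; it is the shift's spread that the margin measures: how near either level comes to the true value is another matter. Applied to this step, the rule turns -41.6 kcal/mol into -38.5 kcal/mol (plus 3.1 kcal/mol); the calculation at ωB97M-V/def2-TZVP has -38.6 kcal/mol; the two values lie 0.1 kcal/mol apart, inside the margin.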